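On seeing the structures, the forecaster pictured a single cyclic group transfer in which the cyanohydrin end would hand its hydrogen and its cyano group to the alkene at the other end of the same chain. What has to be known before such a picture can be tested? To begin with, what the drawing itself says.

The reactant is `C[C:1](CC[CH:8]=[CH2:4])([OH:9])[C:3]#N` and the product is `C[C:1](CC[CH:8]([C:3]#N)[CH3:4])=[O:9]`. In the reactant C1 carries a methyl group, the hydroxyl group made of O9 and H9, the cyano carbon C3 and a chain of two methylene groups that runs to C8. In the product the cyano group sits on C8, the former H9 sits on C4, and C1 is a ketone carbon. Two bonds break, C1-C3 and O9-H9. Two bonds form, C8-C3 and C4-H9. C8-C4 drops to a single bond, and C1-O9 rises to a double bond. The six reacting atoms C1, C3, C8, C4, H9 and O9 make up a ring of six atoms at the transition state.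

How high should the barrier be? The forecaster reasoned that a carbon-carbon single bond and the bond from oxygen to hydrogen would both have to be given up in the same step with little electronic help. It thought that the cyano carbon could carry some negative charge while its bond to C1 stretched, and it expected the barrier to lie above those of ordinary hydrogen shifts.

How far apart should the atoms of the new bonds be? The forecaster expected the hydrogen to be about in the middle of its transfer. It reasoned that carbon-carbon bond formation would be less developed than the hydrogen motion, so it expected a long separation between C8 and C3. Weighing partly broken against partly formed bonds, the forecaster judged that the transition state would be central.

Now to the geometry. At the saddle point the calculation gives C1-C3 at 1.74 Å and O9-H9 at 1.27 Å and C8-C3 at 1.87 Å and C4-H9 at 1.33 Å at the transition state.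

Distances alone do not say what share of its change each bond has made. A definition is needed for that: by bond order is meant the Wiberg bond order in the IAO basis, by charge the IAO charge, at B3LYP-D3(BJ)/def2-SVP on the data set's geometries. For the two breaking bonds, the bond order of C1-C3 at the transition state, 0.63, is larger than that of O9-H9, 0.40. For the two forming bonds, the bond order of C8-C3 at the transition state, 0.52, and that of C4-H9, 0.47, are about the same. The calculation also gives a bond order of 1.29 for C8-C4 at the transition state and a bond order of 1.25 for C1-O9. In shares of change, C1-C3 has made 38% of its change in bond order, and O9-H9 has made 53% of its change in bond order. On the other side of the ring, C8-C3 has made 49% of its change in bond order, and C4-H9 has made 49% of its change in bond order. Over the whole set, on average the four forming and breaking bonds stand at 47% of their change in bond order.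

Where does the charge sit on the transferred groups? The calculation gives a charge of 0.03 e on C3 and a charge of 0.25 e on H9.

The energies need a convention: barriers are counted from the reactant as the data set optimised it on its own; unless something else is named they are given in electronic energy, in the gas phase, at B3LYP-D3/TZVP. The RGD1 data set gives the energies, at B3LYP-D3/TZVP; ours, on the set's geometries, are the bond orders and charges, at B3LYP-D3(BJ)/def2-SVP; the set assigned the saddle point to this reaction with a trained classifier, and it reports no path followed from it at a DFT level. The data set lists this step in the opposite direction: the side told here as the reactant is the one that it lists as the product, and the barrier told here is counted from the data set's own energies of the saddle point and of that side.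

How high is the saddle point? The calculation gives a barrier in electronic energy at B3LYP-D3/TZVP in the gas phase (above the reactant as the data set optimised it on its own) that comes to 60.3 kcal/mol. What separates the two sides? The calculation gives a reaction energy in electronic energy at B3LYP-D3/TZVP in the gas phase (between the molecules of the two sides, each as the data set optimised it on its own) that comes to -23.2 kcal/mol. For the way back it gives an 83.5 kcal/mol reverse barrier in electronic energy at B3LYP-D3/TZVP in the gas phase (above the product as the data set optimised it on its own).

The verdicts can now be taken item by item. On the barrier: the blind forecast of 45.0 kcal/mol for the barrier in electronic energy at B3LYP-D3/TZVP in the gas phase (above the reactant as the data set optimised it on its own) was 15.3 kcal/mol too low. On the new carbon-carbon bond: the blind forecast of 2.20 Å for C8-C3 at the transition state was 0.33 Å too long. On the new bond to hydrogen: the forecast of 1.40 Å for C4-H9 was 0.07 Å too long, which counts as a hit. On the position of the saddle point: the blind forecast that the transition state would be central holds: the saddle point is central.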